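At the reactant end of the path two molecules lie side by side with no bond between them. One is the azide `N#CCN=[N+]=[N-]`, written with its labels as `N#CC[N:6]=[N+:4]=[N-:2]`. Its three nitrogen atoms run in a chain from N6, which carries the cyanomethyl group, through the formally positive N4 to the formally negative terminal N2. The other molecule is the alkene `C=C(C)C1CC1`, with labels `C[C:8](C1CC1)=[CH2:9]`. Its double bond joins C8, which bears a methyl group and a cyclopropyl ring, to the unsubstituted methylene carbon C9.

The product `C[C@@]1(C2CC2)CN(CC#N)N=N1` is a ring of five atoms, drawn as `C[C@:8]1(C2CC2)[N:2]=[N:4][N:6](CC#N)[CH2:9]1`. Reading the ring against the reactants shows what has to happen. N6-C9 forms, which ties the substituted nitrogen to the methylene end of the alkene. N2-C8 forms, which ties the terminal nitrogen to the carbon with two substituents. C9-C8 drops to a single bond, and N6-N4 drops to a single bond as well. The double bond that remains in the ring lies between N4 and N2. At the transition state the reacting atoms N2, N4, N6, C9 and C8 form a ring of five atoms.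

The drawn structures leave several matters open. Does the path run through one stage or through several? Where on it does the transition state lie? How high is the barrier? And how do the distances and bond orders of the two new bonds stand at the two ends of the stretch in which the bonds change?

Two conventions are needed for what comes next. Throughout, charges are IAO charges and bond orders are Wiberg bond orders in the IAO basis. For the energies, barriers are counted from the complex of the two partners; unless something else is named they are given in electronic energy, in the gas phase, at B3LYP-D3(BJ)/def2-SVP.

On the number of stages, the path has a single stage. The place to begin is the start of the stretch, and the things to look at there are the two gaps between nitrogen and carbon across which the ring has to close. In the calculation, at 2% of the stretch of the path in which the bonds change the electronic energy at B3LYP-D3(BJ)/def2-SVP in the gas phase is 9.9 kcal/mol above the complex of the two partners, with N6-C9 at 2.54 Å (bond order 0.06), N2-C8 at 2.58 Å (0.05).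

The next thing to look for along the path is its highest point. According to the computed profile, the transition state comes at 40% of the stretch of the path in which the bonds change, and judged by how far the bond changes have come, the transition state is early. The saddle point corresponds to a barrier of 18.2 kcal/mol in electronic energy above the complex of the two partners at B3LYP-D3(BJ)/def2-SVP in the gas phase. A single-point energy on the same geometry yields a barrier of 23.1 kcal/mol in electronic energy above the complex of the two partners at ωB97M-V/def2-TZVP//B3LYP-D3(BJ)/def2-SVP in the gas phase.

Beyond the saddle point the question is where each new bond passes the midpoint of its change. For the bond at the methylene end, N6-C9 is half changed at 53% of the stretch of the path in which the bonds change. For the bond at the substituted carbon, N2-C8 is half changed at 53% of that stretch.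

What remains is the product end of the stretch, where the five-membered ring of the product can be examined through the same two contacts. There the calculation finds that at 97% of the stretch of the path in which the bonds change the electronic energy at B3LYP-D3(BJ)/def2-SVP in the gas phase is 15.7 kcal/mol below the complex of the two partners, with N6-C9 at 1.58 Å (bond order 0.92), N2-C8 at 1.63 Å (0.88).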